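In `O=C(c1cc[c:1]([N+:7]#[C-:2])cc1)C(F)(F)F>>O=C(c1cc[c:1]([C:2]#[N:7])cc1)C(F)(F)F`, the bond C1-C2 has to be made and the bond C1-N7 has to be broken. The step drawn here, read from left to right, is a rearrangement of an isocyanide to a nitrile.

What is the reactant built on? Its core is a benzene ring of six carbon atoms, and the ring carries two groups para to each other. One is a trifluoroacetyl group: a ketone whose carbonyl carbon is attached to the ring and bears a trifluoromethyl group on its other side. The other is the isocyano group.

Which atoms sit at the reacting centre? C1 is the ring carbon para to the ketone. It has its two ring neighbours and N7, and it bears no hydrogen. N7 carries a formal positive charge and is joined by a triple bond to C2. C2 is the terminal atom of the group: it carries a formal negative charge and has no other neighbour.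

Which bonds stay as drawn? The ring bonds, the ketone carbonyl and the three carbon-fluorine bonds appear on both sides of the arrow. A triple bond joins C2 and N7 on both sides as well. The two structures hold the same atoms.

What is new in the product, `[N:7]#[C:2][c:1]1ccc(C(=O)C(F)(F)F)cc1`? The new bond is C1-C2, and the bond C1-N7 is lost. C1 now bears C2, which makes the group on the ring a cyano group with N7 as its terminal atom. Neither C2 nor N7 carries a formal charge there.

Electronic energies in the gas phase, barriers from the reactant at its lowest located minimum; both levels on geometries from B3LYP-D3(BJ)/def2-SVP.

The barrier of this step: 42.6 kcal/mol at B3LYP-D3(BJ)/def2-SVP; 39.9 kcal/mol at B3LYP-D3(BJ)/def2-TZVP; the move, -2.7 kcal/mol.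

Of its class 192 steps are computed alike: for them that move has a median of -2.8 kcal/mol, and eight of ten lie between -3.4 kcal/mol and -2.5 kcal/mol: this step lies inside that span.

A next step of this class computed alike: its barrier at B3LYP-D3(BJ)/def2-SVP plus the class's median, give or take 0.6 kcal/mol, is what to expect at B3LYP-D3(BJ)/def2-TZVP: it held in eight of ten or more of these steps.

For this step too the sum came within the allowance: 39.8 kcal/mol, 0.1 kcal/mol from its barrier at B3LYP-D3(BJ)/def2-TZVP.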